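The bonds to be made and broken are those of the reaction as drawn, `c1coc([C:2](COC/[CH:4]=[CH:5]/[CH:6]=[CH2:9])=[CH2:8])c1>>c1coc([C@:2]23COC[C@@H:4]2[CH:5]=[CH:6][CH2:9][CH2:8]3)c1`. The step drawn here, read from left to right, is an intramolecular Diels-Alder reaction.

The new bonds on the product side are C9-C8 and C4-C2, and no pair of atoms bonded in the reactant comes apart. The reactant is an open chain built around an ether oxygen that carries two methylene groups. One of these methylene groups is attached to C4, the end of a conjugated chain of four carbons, C4, C5, C6 and C9, in which C9 is a terminal methylene carbon. The other is attached to C2, which carries a furan ring, joined through the ring carbon next to the furan oxygen, and a double bond to the terminal methylene carbon C8. C5-C4, C9-C6 and C8-C2 are double bonds in the reactant, and each drops to a single bond; C6-C5 rises to a double bond. The product is bicyclic. C2, C4, C5, C6, C9 and C8 make up a six-membered carbocycle. C2, C4, the two ether methylene carbons and the oxygen make up a five-membered ring, fused to the carbocycle along C4-C2. In the product, C2 is bonded to four carbons, one of them in the furan ring, and C4 is bonded to three carbons and one hydrogen.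

All energies are electronic energies in the gas phase; the geometries come from B3LYP-D3(BJ)/def2-SVP and stay the same at both levels; a reaction energy is the difference between the reactant and the product, each at its lowest located minimum. The reaction energy of this step is -24.1 kcal/mol at B3LYP-D3(BJ)/def2-SVP, -17.4 kcal/mol at B3LYP-D3(BJ)/def2-TZVP; the shift is +6.7 kcal/mol. Among the 360 steps counted for this class, the median shift is +6.1 kcal/mol and eight of ten fall between +5.0 kcal/mol and +7.9 kcal/mol; this step is among those counted and lies inside that span. Given a further step of the class, add 6.1 kcal/mol to the value at B3LYP-D3(BJ)/def2-SVP, and the result estimates that step's reaction energy at B3LYP-D3(BJ)/def2-TZVP, with a margin of 1.8 kcal/mol, as far as that span reaches from the median; the margin is on the shift between the two levels alone, not on how accurate either level is. Applied to this step, the rule turns -24.1 kcal/mol into -18.0 kcal/mol (plus 6.1 kcal/mol), where B3LYP-D3(BJ)/def2-TZVP gives -17.4 kcal/mol, a gap of 0.6 kcal/mol, inside the margin. For steps of this kind the more reliable ωB97M-V/def2-TZVP puts the reaction energy about 10 kcal/mol lower than B3LYP-D3(BJ)/def2-TZVP does, which would make it about -27 kcal/mol for this step.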